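Working through `c1csc([C:3]#[N+:9][O-:5])c1.C[C:7](C)=[CH:6]F>>C[C:7]1(C)[C:3](c2cccs2)=[N:9][O:5][C@@H:6]1F`: C3-C7 and O5-C6 are the two bonds that have to form, and nothing is drawn as breaking. C7-C6 drops to a single bond and C3-N9 drops to a double bond. The step drawn here, read from left to right, is a 1,3-dipolar cycloaddition of a nitrile oxide to an alkene. Partner A is `[O-:5][N+:9]#[C:3]c1cccs1`, which bears C3, O5 and N9, and partner B is `C[C:7](C)=[CH:6]F`, which bears C6 and C7.

What sits where: C3 carries the thienyl ring, C7 carries two methyl groups, and C6 carries the fluorine and one hydrogen. In the drawn product, O5 is joined to the fluorine-bearing carbon, C3 is joined to the carbon with the two methyl groups, and the new ring runs through C3, N9, O5, C6 and C7. C6 is a stereocentre in the product as drawn.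

Terms for these notes: by bond order is meant the Wiberg bond order in the IAO basis, by charge the IAO charge, at B3LYP-D3(BJ)/def2-SVP. Open questions now. Does anything sit between the partners and the ring, or is there one saddle point on the way? How long are the new bonds there, and how far along are they? Which partner gives up electrons? What does the bending cost? How high is the barrier, and where does the step end?

On the path itself, the path runs in one stage. The saddle point has a single imaginary frequency of 430i cm-1, and there the reacting atoms form a ring of five atoms. The optimised structure has lengths of 2.25 Å for C3-C7 and 2.24 Å for O5-C6 at the transition state. For scale, the product has C3-C7 measuring 1.53 Å at the product end of the path and O5-C6 measuring 1.40 Å.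

Next, the bond orders. The bond order of C3-C7 at the transition state, 0.28, and that of O5-C6, 0.23, are about the same. On average the two forming bonds stand at 26% of their change in bond order at the transition state, and this is an early transition state. The saddle point also has a synchronicity of 0.89 at the transition state. Around the rest of the ring the calculation has a C3-N9 bond order of 2.02 at the transition state, a C7-C6 bond order of 1.53 and an O5-N9 bond order of 1.39.

Which way does the electron density go? Partner B has given up 0.07 e of charge at the transition state, and partner A has taken up 0.07 e of charge at the transition state. On the fluorine-bearing atom, C6 has 0.11 e on C6 at the reactant end of the path and 0.18 e on C6 at the transition state.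

Energies from here on, and one convention for them: unless something else is named, barriers are counted from the complex of the two partners and given in enthalpy, in the gas phase, at PBE0-D3(BJ)/def2-TZVP//B3LYP-D3(BJ)/def2-SVP. What does it take to bend each partner into shape? The electronic distortion energy of partner A at B3LYP-D3(BJ)/def2-SVP in the gas phase, 21.2 kcal/mol, is larger than that of partner B, 7.9 kcal/mol. The full balance: the 21.2 kcal/mol of electronic energy to distort partner A, the 7.9 kcal/mol of electronic energy to distort partner B and the electronic interaction energy of -17.1 kcal/mol between them add up to the barrier of 12.0 kcal/mol in electronic energy above the separated molecules at B3LYP-D3(BJ)/def2-SVP in the gas phase.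

Now the height of the step. The calculation gives an 18.9 kcal/mol barrier above the complex of the two partners, in enthalpy at PBE0-D3(BJ)/def2-TZVP//B3LYP-D3(BJ)/def2-SVP in the gas phase. What about a continuum medium around the pair? At B3LYP-D3(BJ)/def2-SVP, in electronic energy, the SMD (solvation model based on density) continuum model of toluene in place of the gas phase raises the barrier, counted from the separated molecules, by 1.4 kcal/mol. For the other solvent, at B3LYP-D3(BJ)/def2-SVP, in electronic energy, the SMD (solvation model based on density) continuum model of acetonitrile in place of the gas phase moves the barrier, counted from the separated molecules, by 0.7 kcal/mol: the two values count as about the same.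

Last open question: where does the step end? Computed from one end to the other, the step comes to a reaction energy of -44.5 kcal/mol between the minima at the two ends of the path, in enthalpy at PBE0-D3(BJ)/def2-TZVP//B3LYP-D3(BJ)/def2-SVP in the gas phase.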